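In the step `CCc1cc([C@@H]2CC(=O)N2c2cc(OC)c(OC)c(OC)c2)c(OC[CH:4]=[CH2:1])[c:8]c1O>>CCc1cc([C@@H]2CC(=O)N2c2cc(OC)c(OC)c(OC)c2)c2[c:8](c1O)[CH2:1][CH:4]CO2`, C8 is an aryl ring carbon that carries the unpaired electron. One of its ring neighbours bears a hydroxyl group, and the other bears the ether oxygen of the allyl group. Beyond that oxygen lies a methylene group, then C4, which is joined by a double bond to the terminal methylene carbon C1. In the drawn product, C1-C8 forms, C1-C4 becomes single, and the unpaired electron sits on C4. The change drawn is a closure of a six-membered ring by an aryl radical on an allyl group.

The forecaster reasoned that aryl radicals react readily, so the transition state should be early and the barrier small. The forecaster thought the short tether would raise the barrier through a poor angle of approach at the far end of the double bond. Freezing the rotations of the allyl chain should add a further penalty to the free energy. The forecaster expected C1-C8 to be long at the transition state, and the ring constraint should pull it slightly shorter than in open intermolecular cases.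

The calculated transition state has C1-C8 measuring 2.32 Å in the transition state beside a C1-C4 length of 1.35 Å at the saddle point. For the forming bond, the guess of 2.30 Å for C1-C8 was 0.02 Å too short. The double bond of the allyl group shows C1-C4 of length 1.32 Å at the path's start. The ring closure then gives C1-C8 measuring 1.51 Å at the product end and C1-C4 at 1.48 Å at the end of the path.

How high is the barrier? Gas-phase free energy (Grimme's treatment of low modes, 298 K, 1 atm) is meant, counted from the reactant-side minimum. A neural network potential named OrbMol v2 yielded geometries and energies. The calculation places this ring closure at a barrier that comes to 7.2 kcal/mol. The blind guess of 9.8 kcal/mol for the barrier came out 2.6 kcal/mol too high. The closure comes with a -37.8 kcal/mol reaction energy between the path's two minima. The path was followed from a single starting conformer. The potential mimics ωB97M-V in def2-TZVPD.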